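Take the two molecules as you would find them drawn on the board: `CC[C@H]1[C@H](C)[C@@H:1]2[CH:3]=[CH:4][C@H:9]1[C:6](=O)[O:5]2` and `C[C@@H]1[C@@H](CO)[C@H:9]2[C:6](=O)[O:5][C@@H:1]1[CH:3]=[CH:4]2`. What sits on the reacting atoms? Look at C1 and C9, the two bridgeheads of the lactone, and you find only ring bonds and hydrogen. A methyl group stands on the saturated ring carbon bonded to C1 in both molecules. The varied group stands on the saturated ring carbon bonded to C9: an ethyl group in one, a hydroxymethyl group in the other. So the one change sits next to a reacting atom and on none of them.

What happens to these molecules? Read it off the drawing for the ethyl member: `CC[C@H]1[C@H](C)[C@@H:1]2[CH:3]=[CH:4][C@H:9]1[C:6](=O)[O:5]2>>O=[C:6]=[O:5].CC[C@H]1[C@H](C)[CH:1]=[CH:3][CH:4]=[CH:9]1`. C9-C6 and C1-O5 break, and carbon dioxide leaves. O5-C6 rises to a double bond, C4-C3 drops to a single bond, and C3-C1 and C9-C4 rise to double bonds. The hydroxymethyl member undergoes the same change of bonds.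

Now, what might one group do to the barrier from that position? The forecaster pictured the ethyl group as a simple alkyl arm. It pictured the hydroxyl of the other group reaching back to the carbonyl oxygen of the lactone in the gas phase. The forecaster reasoned that this contact would be strong in the reactant and would weaken as the carbonyl carbon moved toward carbon dioxide. It expected a penalty at the transition state for the hydroxymethyl member alone, since energies would be counted from the lowest reactant minimum. It also expected the hydroxyl oxygen to draw density from the ring and to disfavour the reorganization at C9. The forecaster expected the ethyl member to have the lower barrier, and it guessed a figure for the gap.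

Unless the sentence names something else, read every energy as electronic energy at ωB97M-V/def2-TZVP on geometries from B3LYP-D3(BJ)/def2-SVP in the gas phase and every barrier as measured from the reactant at its lowest located minimum. The blind forecast that the ethyl member would have the lower barrier does not hold: the barrier in electronic energy above the reactant at its lowest located minimum at ωB97M-V/def2-TZVP//B3LYP-D3(BJ)/def2-SVP in the gas phase for the hydroxymethyl member, 37.6 kcal/mol, is lower than that for the ethyl member, 38.8 kcal/mol. The blind forecast of 1.2 kcal/mol for the gap by which the ethyl member would lie below the other, both barriers taken in electronic energy above the reactant at its lowest located minimum at ωB97M-V/def2-TZVP//B3LYP-D3(BJ)/def2-SVP in the gas phase, came out 2.4 kcal/mol too large. Member against member, the barrier in electronic energy above the reactant at its lowest located minimum at ωB97M-V/def2-TZVP//B3LYP-D3(BJ)/def2-SVP in the gas phase of the hydroxymethyl member lies 1.2 kcal/mol below that of the ethyl member.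

Now turn to the two transition states. The varied group stands on the carbon bonded to C9. The next bond to ask about is C9-C6. How long is it in each member? C9-C6 at the transition state of the ethyl member, 1.79 Å, is longer than that bond at the transition state of the hydroxymethyl member, 1.75 Å. And what of C1-O5, at the opposite bridgehead? C1-O5 at the transition state of the hydroxymethyl member, 2.26 Å, is longer than that bond at the transition state of the ethyl member, 2.21 Å.

How far has each bond come? For that you need bond orders, and the bond orders are of Wiberg's kind, in the IAO basis, at B3LYP-D3(BJ)/def2-SVP. At the transition state of the ethyl member, C1-O5 is further along than C9-C6. At the transition state of the hydroxymethyl member, C9-C6 is less advanced than C1-O5. Set the two members side by side: the two members are about the same in the share of its change in bond order that C9-C6 has made and the share of its change in bond order that C1-O5 has made, all at the transition state. And where does the saddle point sit on the path? The transition state is central in both members.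

Where does each member end up? You get carbon dioxide and a substituted diene ring each time. The reaction energy in electronic energy between the separate, relaxed molecules of the two sides at ωB97M-V/def2-TZVP//B3LYP-D3(BJ)/def2-SVP in the gas phase for the ethyl member, 0.3 kcal/mol, and that for the hydroxymethyl member, 0.3 kcal/mol, are about the same.

And at the level that produced the geometries, what do you see? The barrier in electronic energy above the reactant at its lowest located minimum at B3LYP-D3(BJ)/def2-SVP in the gas phase for the hydroxymethyl member, 31.1 kcal/mol, is lower than that for the ethyl member, 32.2 kcal/mol.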